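Where is the ring of atoms in which the bonds change? I read it off the step as drawn: `C1CC1[N+:7](=[CH2:8])[O-:5].C[C:1]#[C:2]c1ccccc1F>>C[C:1]1=[C:2](c2ccccc2F)[CH2:8][N:7](C2CC2)[O:5]1`. C8, N7 and O5 lie in a row in the first molecule. C8 is the methylene end, N7 carries the cyclopropyl group, and O5 bears the negative charge. C1 and C2 are the two alkyne carbons of the second molecule. C1 carries a methyl group, and C2 carries the fluorophenyl group. At the saddle point these reacting atoms form a ring of five atoms.

Two bonds form: C8-C2 and O5-C1. C8-N7 drops to a single bond. C2-C1 is a triple bond as drawn and a double bond in the product.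

As drawn, from left to right, this step is a 1,3-dipolar cycloaddition of a nitrone to an alkyne.

The saddle point and the minima on both sides were optimised at B3LYP-D3(BJ)/def2-SVP. Every other level is a single point on those geometries. The level is B3LYP-D3(BJ)/def2-SVP in the gas phase, the energies are given in electronic energy and a barrier is counted from the separated molecules, unless something else is named. How high is this barrier at each level? How far apart do the levels put it?

I take the shifts one at a time, and I begin with the one that keeps the basis set. From B3LYP-D3(BJ)/def2-SVP to B3LYP/def2-SVP//B3LYP-D3(BJ)/def2-SVP the barrier, counted from the separated molecules, rises by 9.0 kcal/mol; both barriers are in electronic energy in the gas phase. Now I turn to another functional, one basis set after the other. From B3LYP-D3(BJ)/def2-SVP to M06-2X/6-31G(d)//B3LYP-D3(BJ)/def2-SVP the barrier, counted from the separated molecules, rises by 2.0 kcal/mol; both barriers are in electronic energy in the gas phase. With the second basis set, from B3LYP-D3(BJ)/def2-SVP to M06-2X/6-311+G(d,p)//B3LYP-D3(BJ)/def2-SVP the barrier, counted from the separated molecules, rises by 4.3 kcal/mol; both barriers are in electronic energy in the gas phase. Two levels remain. From B3LYP-D3(BJ)/def2-SVP to ωB97X-D/6-311+G(d,p)//B3LYP-D3(BJ)/def2-SVP the barrier, counted from the separated molecules, rises by 5.4 kcal/mol; both barriers are in electronic energy in the gas phase. The last shift is this one: from B3LYP-D3(BJ)/def2-SVP to ωB97M-V/def2-TZVP//B3LYP-D3(BJ)/def2-SVP the barrier, counted from the separated molecules, rises by 4.5 kcal/mol; both barriers are in electronic energy in the gas phase.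

Now the barriers themselves, in the same order. I start from a barrier of 8.3 kcal/mol above the separated molecules, in electronic energy at B3LYP-D3(BJ)/def2-SVP in the gas phase. Next comes a barrier of 17.3 kcal/mol above the separated molecules, in electronic energy at B3LYP/def2-SVP//B3LYP-D3(BJ)/def2-SVP in the gas phase. Then I write down a barrier of 10.3 kcal/mol above the separated molecules, in electronic energy at M06-2X/6-31G(d)//B3LYP-D3(BJ)/def2-SVP in the gas phase. After that I have a barrier of 12.6 kcal/mol above the separated molecules, in electronic energy at M06-2X/6-311+G(d,p)//B3LYP-D3(BJ)/def2-SVP in the gas phase. The step also shows a barrier of 13.7 kcal/mol above the separated molecules, in electronic energy at ωB97X-D/6-311+G(d,p)//B3LYP-D3(BJ)/def2-SVP in the gas phase. I close this round with a barrier of 12.8 kcal/mol above the separated molecules, in electronic energy at ωB97M-V/def2-TZVP//B3LYP-D3(BJ)/def2-SVP in the gas phase.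

What about the two ends of the path? The product is a ring of five atoms, with a double bond between C1 and C2. I go through the same levels once more. I open with a -50.1 kcal/mol reaction energy between the separate, relaxed molecules of the two sides, in electronic energy at B3LYP-D3(BJ)/def2-SVP in the gas phase. Next comes a -42.1 kcal/mol reaction energy between the separate, relaxed molecules of the two sides, in electronic energy at B3LYP/def2-SVP//B3LYP-D3(BJ)/def2-SVP in the gas phase. Then I note a -56.2 kcal/mol reaction energy between the separate, relaxed molecules of the two sides, in electronic energy at M06-2X/6-31G(d)//B3LYP-D3(BJ)/def2-SVP in the gas phase. After that stands a -50.2 kcal/mol reaction energy between the separate, relaxed molecules of the two sides, in electronic energy at M06-2X/6-311+G(d,p)//B3LYP-D3(BJ)/def2-SVP in the gas phase. I write down a -50.3 kcal/mol reaction energy between the separate, relaxed molecules of the two sides, in electronic energy at ωB97X-D/6-311+G(d,p)//B3LYP-D3(BJ)/def2-SVP in the gas phase. I finish with a -51.8 kcal/mol reaction energy between the separate, relaxed molecules of the two sides, in electronic energy at ωB97M-V/def2-TZVP//B3LYP-D3(BJ)/def2-SVP in the gas phase.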